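The ring in which the bonds change belongs to the saddle point of `[CH:3]#[N+:9][NH-:4].COC[C:1](C(=O)OC)=[O:8]>>COC[C@:1]1(C(=O)OC)[NH:4][N:9]=[CH:3][O:8]1`: five reacting atoms, C3, N9, N4, C1 and O8. As drawn, from left to right, this step is a 1,3-dipolar cycloaddition of a nitrile imine to a carbonyl group.

The nitrile imine `[CH:3]#[N+:9][NH-:4]` is a chain of three heavy atoms: C3, N9 and N4. C3 bears one hydrogen and a triple bond to N9. N9 carries a formal positive charge and a single bond to N4. N4 carries a formal negative charge and one hydrogen. This chain has no other substituent on either end.

The carbonyl partner `COC[C:1](=[O:8])C(=O)OC` is a ketone with an ester next door. Its carbonyl carbon C1 holds a double bond to O8. The two other bonds of C1 lead to a methoxymethyl group and to a methyl ester group, whose own carbonyl carbon stands directly on C1. The ester group and the ether oxygen carry no labels and are drawn unchanged on both sides of the arrow.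

Two bonds form. C3-O8 joins the carbon end of the nitrile imine to the ketone oxygen. N4-C1 joins the nitrogen end to the ketone carbon. In the same step the C3-N9 triple bond becomes a double bond, and O8-C1 drops to a single bond.

The product `COC[C@:1]1(C(=O)OC)[NH:4][N:9]=[CH:3][O:8]1` has one new ring, closed by those two new bonds. C1 now bears O8, N4, the methoxymethyl group and the ester group, and it is drawn with one configuration. C3 and N4 each keep their hydrogen, and the formal charges are gone.

B3LYP-D3(BJ)/def2-SVP for energies, geometries and harmonic frequencies alike, ideal gases at 298.15 K and 1 atm each; in this class two molecules meet at the saddle point, and barriers count from the separated molecules. Added here are the changes in zero-point energy and thermal enthalpy and the entropy term, which is minus the temperature times the change in entropy. A correction of +14.2 kcal/mol leads from 2.1 kcal/mol in electronic energy to 16.3 kcal/mol in free energy. By itself the entropy term is +13.4 kcal/mol: two molecules that moved freely are one unit at the saddle point, and that motion is now vibration. In the 39 reactions counted for this class the median correction is +13.7 kcal/mol, four in five from +12.8 kcal/mol to +14.8 kcal/mol; here it lies inside that range. Adding 13.7 kcal/mol to the electronic barrier of each of these reactions gave the one in free energy to within 1.1 kcal/mol in at least four cases in five: the margin to keep. Here: 2.1 kcal/mol plus 13.7 kcal/mol makes 15.8 kcal/mol, against 16.3 kcal/mol computed: 0.5 kcal/mol apart, inside the margin.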